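What barrier does this step have, and how far does the number differ from one level to another?

Let us start with the drawing, since everything else hangs on it: `CS[C:6](=[S:7])[O:9][c:5]1ccc(-c2ccncc2)cc1>>CS[C:6]([S:7][c:5]1ccc(-c2ccncc2)cc1)=[O:9]`. On the left, C6 carries a methylsulfanyl group, a double bond to S7 and a single bond to O9. O9 in turn sits on C5, a carbon of a benzene ring. The ring position opposite C5 bears a pyridine ring, joined through the carbon opposite its nitrogen. On the right, S7 sits on C5, and O9 is doubly bonded to C6, which keeps its methylsulfanyl group. Reading across the arrow, C5-S7 forms and C5-O9 breaks. C6-S7 drops to a single bond, and O9-C6 rises to a double bond.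

As drawn, from left to right, this step is a 1,3 shift of an aryl group from oxygen to sulfur in O-aryl thiono compounds.

The saddle point and the minima on both sides were optimised at B3LYP-D3(BJ)/def2-SVP. Every other level here is a single point on those structures. So two questions are open. How high is the saddle point at each level, and what is the energy difference between the two ends?

Unless something else is named, barriers are counted from the reactant at its lowest located minimum and given in electronic energy, in the gas phase, at B3LYP-D3(BJ)/def2-SVP. At the level of the geometry itself, the calculation arrives at a barrier that comes to 39.7 kcal/mol above the reactant at its lowest located minimum, in electronic energy at B3LYP-D3(BJ)/def2-SVP in the gas phase. Beside it stands a reaction energy that comes to -13.5 kcal/mol between the reactant and the product, each at its lowest located minimum, in electronic energy at B3LYP-D3(BJ)/def2-SVP in the gas phase.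

Now the single points. Two of these levels share a functional and differ in basis set, and the third combines another functional with the basis set of the geometry's level.

What does the first of the pair give? Its answer is a barrier that comes to 43.1 kcal/mol above the reactant at its lowest located minimum, in electronic energy at M06-2X/6-311+G(d,p)//B3LYP-D3(BJ)/def2-SVP in the gas phase. For the two ends it has a reaction energy that comes to -13.6 kcal/mol between the reactant and the product, each at its lowest located minimum, in electronic energy at M06-2X/6-311+G(d,p)//B3LYP-D3(BJ)/def2-SVP in the gas phase. How far does that barrier stand from our starting number? In electronic energy in the gas phase, the change from B3LYP-D3(BJ)/def2-SVP to M06-2X/6-311+G(d,p)//B3LYP-D3(BJ)/def2-SVP raises the barrier, counted from the reactant at its lowest located minimum, by 3.4 kcal/mol.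

Next, the second of the pair, with its other basis set. Here the calculation has a barrier that comes to 44.8 kcal/mol above the reactant at its lowest located minimum, in electronic energy at M06-2X/6-31G(d)//B3LYP-D3(BJ)/def2-SVP in the gas phase. The two ends are separated by a reaction energy that comes to -11.7 kcal/mol between the reactant and the product, each at its lowest located minimum, in electronic energy at M06-2X/6-31G(d)//B3LYP-D3(BJ)/def2-SVP in the gas phase. In electronic energy in the gas phase, the change from B3LYP-D3(BJ)/def2-SVP to M06-2X/6-31G(d)//B3LYP-D3(BJ)/def2-SVP raises the barrier, counted from the reactant at its lowest located minimum, by 5.1 kcal/mol.

That leaves the third level, and the same questions apply to it. Its barrier is a barrier that comes to 43.9 kcal/mol above the reactant at its lowest located minimum, in electronic energy at ωB97X-D/def2-SVP//B3LYP-D3(BJ)/def2-SVP in the gas phase. For the ends it yields a reaction energy that comes to -13.2 kcal/mol between the reactant and the product, each at its lowest located minimum, in electronic energy at ωB97X-D/def2-SVP//B3LYP-D3(BJ)/def2-SVP in the gas phase. In electronic energy in the gas phase, the change from B3LYP-D3(BJ)/def2-SVP to ωB97X-D/def2-SVP//B3LYP-D3(BJ)/def2-SVP raises the barrier, counted from the reactant at its lowest located minimum, by 4.2 kcal/mol.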